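A: On seeing `c1(ccccc1)[C@H]1C[N:4](CCNC(=O)c2ccc(-c3n[nH]cc3)cc2)CC1.CNC(=O)[CH2:1][Cl:8]>>CNC(=O)[CH2:1][N@+:4]1(CCNC(=O)c2ccc(-c3cc[nH]n3)cc2)CC[C@@H](c2ccccc2)C1.[Cl-:8]`, the forecaster reasoned that the neutral ring nitrogen N4 should attack C1 from behind and push out chloride.

B: How would you class the step as drawn?

A: The step is an SN2 attack on an alkyl halide by a tertiary amine.

B: Then what would weigh on the barrier?

A: The forecaster reasoned that the separating charges would be held only by their mutual attraction and by nearby amide hydrogens. It judged that this separation would make the barrier a real cost.

B: What would pull against that cost?

A: The forecaster expected the neighbouring amide carbonyl to activate C1, with its low antibonding orbital mixing into the breaking bond. It thought the tertiary amine a good, polarizable nucleophile, despite the cost of its ring and side chain. It also expected the acetamide hydrogen on nitrogen to help the departing chloride.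

B: And the attractions between the two partners before reaction?

A: The forecaster assumed that some of them would have to be distorted. It judged all of these pulls together and named one figure for the barrier.

B: What did it picture for the two changing bonds?

A: The forecaster reasoned that chloride must acquire much of its charge, so C1-Cl8 should be stretched well beyond its normal length. It expected the tertiary nitrogen, with its ring and side chain, to keep N4-C1 fairly long.

B: Now for the calculation.

A: The energies and geometries were obtained with a neural network potential named OrbMol v2. Barriers count from the partners' complex, in gas-phase electronic energy, save where noted.

B: How high is the barrier?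

A: The step comes out with a barrier that comes to 25.8 kcal/mol. The blind guess of 19.0 kcal/mol for the barrier was 6.8 kcal/mol too low. The path began from one initial conformer.

B: What does the transition state look like in terms of bonding?

A: Bond orders (Wiberg) and charges come from GFN2-xTB. The structure has a bond order of 0.34 for N4-C1 at the saddle and a bond order of 0.52 for C1-Cl8.

B: Where does the charge sit between the two molecules?

A: The substrate has given up charge at the saddle point, and the chloroacetamide has taken up charge at the saddle point.

B: What about the distances, beginning with the breaking bond?

A: The reactant side has C1-Cl8 measuring 1.79 Å at the reactant end. The saddle point has C1-Cl8 at 2.29 Å at the saddle point. The guess of 2.32 Å for C1-Cl8 lay 0.03 Å too long.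

B: And the forming bond?

A: The optimised product has an N4-C1 distance of 1.50 Å at the product end of the path. The saddle point has N4-C1 of length 2.07 Å at the transition state. The forecast of 2.02 Å for N4-C1 ended up 0.05 Å too short. The potential imitates ωB97M-V/def2-TZVPD.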